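Look first at what the two molecules carry. The ring `Cl[c:5]1[cH:1][cH:3][cH:4]o1` is a furan with a chlorine on C5, and C5 is bonded to the ring oxygen and to C1. The other reacting end of the ring, C4, bears a hydrogen and is also bonded to the ring oxygen; C1 and C3 lie between them. The second molecule, `[CH2:2]=[C:9](Cl)C=O`, has two carbons in its double bond: C9 carries both a chlorine and the aldehyde group, and C2 is a bare methylene end.

Which ends can join? Each end of the ring can meet each end of the double bond, and that gives two pairings. In the meta pairing C5-C2 forms and C4-C9 forms; in the ortho pairing C4-C2 forms and C5-C9 forms. In both, C2-C9 drops to a single bond, C1-C3 rises to a double bond, and C5-C1 and C3-C4 drop to single bonds. Each pairing comes in an endo and an exo form, which gives four paths from the same two molecules: exo meta, endo ortho, endo meta and exo ortho. The exo meta path, for one, is `Cl[c:5]1o[cH:4][cH:3][cH:1]1.O=C[C:9](Cl)=[CH2:2]>>O=C[C@@:9]1(Cl)[C@H:4]2O[C@:5](Cl)([CH:1]=[CH:3]2)[CH2:2]1`. At each transition state the reacting atoms form a ring of six atoms.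

What should set the four apart? The forecaster reasoned that the chlorine on C5 would enlarge the orbital at the far end, C4, through its lone pair. It reasoned that the empty orbital of the second molecule would be largest at C2. The forecaster judged that C4-C2 would be the best match, and that the meta paths would pair the mismatched ends. It thought that the choice of pairing should matter more than endo or exo. The forecaster expected that an aldehyde group placed endo would give a small advantage within each pairing. The forecaster thought that the barriers would rise from endo ortho through exo ortho and endo meta to exo meta.

Energies are given in electronic energy at ωB97M-V/def2-TZVP//B3LYP-D3(BJ)/def2-SVP in the gas phase, unless something else is named, and a barrier is counted from the separated molecules. The blind forecast that the barriers would rise in the order the endo ortho path, the exo ortho path, the endo meta path and the exo meta path holds as far as the calculation tells them apart: in rising order of the barrier in electronic energy above the separated molecules at ωB97M-V/def2-TZVP//B3LYP-D3(BJ)/def2-SVP in the gas phase: the endo ortho path, 16.2 kcal/mol; the endo meta path, 17.3 kcal/mol, and the exo meta path, 17.6 kcal/mol, and the exo ortho path, 17.7 kcal/mol, about the same.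

How do the two endo paths compare, one from each pairing? The barrier in electronic energy above the separated molecules at ωB97M-V/def2-TZVP//B3LYP-D3(BJ)/def2-SVP in the gas phase of the endo meta path lies 1.1 kcal/mol above that of the endo ortho path. The endo ortho path is favoured over the endo meta path, of the paths computed. Within the ortho pairing, the barrier in electronic energy above the separated molecules at ωB97M-V/def2-TZVP//B3LYP-D3(BJ)/def2-SVP in the gas phase of the exo ortho path lies 1.5 kcal/mol above that of the endo ortho path. The whole series spans a range of 1.5 kcal/mol between the lowest and the highest value of the barrier in electronic energy above the separated molecules at ωB97M-V/def2-TZVP//B3LYP-D3(BJ)/def2-SVP in the gas phase in the series.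

What do the transition states look like? Bond orders are Wiberg bond orders in the IAO basis and charges are IAO charges, at B3LYP-D3(BJ)/def2-SVP. Start with the meta pairing. The optimised structure has C5-C2 at 1.89 Å and C4-C9 at 2.54 Å at the transition state of the exo meta path. At the transition state of the exo meta path, C5-C2 is further along than C4-C9, and the transition state of the exo meta path is central. The next structure has C5-C2 at 1.89 Å and C4-C9 at 2.54 Å at the transition state of the endo meta path. At the transition state of the endo meta path, C4-C9 is less advanced than C5-C2, and the transition state of the endo meta path is central.

Now the ortho pairing. C5-C9 at the transition state of the endo ortho path, 2.83 Å, is longer than C4-C2, 1.86 Å. C4-C2 is further along than C5-C9 at the transition state of the endo ortho path, and the transition state of the endo ortho path is early. C5-C9 at the transition state of the exo ortho path, 2.74 Å, is longer than C4-C2, 1.83 Å. At the transition state of the exo ortho path, C4-C2 is further along than C5-C9, and the transition state of the exo ortho path is early.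

Where does charge sit on the two carbons of the former double bond? The calculation places a charge of -0.25 e on C2 at the transition state of the exo meta path and a charge of -0.10 e on C9. Beside these stand a charge of -0.24 e on C2 at the transition state of the endo ortho path and a charge of -0.12 e on C9.

What remains is the energy of the products. In rising order of the reaction energy in electronic energy between the separate, relaxed molecules of the two sides at ωB97M-V/def2-TZVP//B3LYP-D3(BJ)/def2-SVP in the gas phase: the exo meta path, -16.6 kcal/mol, and the exo ortho path, -16.0 kcal/mol, and the endo meta path, -15.8 kcal/mol, about the same; the endo ortho path, -14.6 kcal/mol.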